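Three bonds have to be made and two have to be broken in `C[Si](C)(C)[C:3](C)=[CH2:4].C[C:1](=[O:8])[O:5][OH:2]>>C[Si](C)(C)[C@@:3]1(C)[CH2:4][O:2]1.C[C:1]([OH:8])=[O:5]`: C4-O2, C3-O2 and H2-O8 form, O2-H2 and O2-O5 break. As drawn, from left to right, this step is an epoxidation of an alkene by a peracid (the Prilezhaev reaction). Let us read the structures slowly, at the board. The alkene `[CH2:4]=[C:3](C)[Si](C)(C)C` carries a trimethylsilyl group and a methyl group on C3, and C4 is its methylene end. The peracid `C[C:1](=[O:8])[O:5][OH:2]` is a chain that we follow from C1: C1 is double-bonded to O8 and single-bonded to O5, O5 is joined to O2, and O2 bears H2. C1 also bears a methyl group, and it keeps it from left to right. O2 ends up on both C3 and C4, and H2 ends up on O8. Along the peracid, O2, O5, C1 and O8 stand in a row, and H2 passes from one end of that row to the other. The product `C[C@]1([Si](C)(C)C)CO1` holds a three-membered ring, and the other product `CC(=O)O` is the carboxylic acid.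

For what comes, charges are IAO charges and bond orders are Wiberg bond orders in the IAO basis. In the drawing, C4-C3 drops to a single bond, O5-C1 rises to a double bond and C1-O8 drops to a single bond. We keep the five labels of the forming and breaking bonds in a column on the board, and we leave space beside them for lengths and bond orders.

Now energies enter, and we fix what they mean: unless something else is named, barriers are counted from the complex of the two partners and given in electronic energy, in the gas phase, at B3LYP-D3(BJ)/def2-SVP. How high is the barrier? We find in the calculation a barrier that comes to 18.1 kcal/mol in electronic energy above the complex of the two partners at B3LYP-D3(BJ)/def2-SVP in the gas phase. Beside it stands a barrier that comes to 26.9 kcal/mol in electronic energy above the complex of the two partners at ωB97M-V/def2-TZVP//B3LYP-D3(BJ)/def2-SVP in the gas phase.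

Where on the path does the transition state lie? The transition state is reached at 39% of the stretch of the path in which the bonds change. We look there at the bonds of O2 and at H2-O8: at 39% of the stretch of the path in which the bonds change, the electronic energy at B3LYP-D3(BJ)/def2-SVP in the gas phase is 18.1 kcal/mol above the complex of the two partners, with C4-O2 at 2.05 Å (bond order 0.34), C3-O2 at 2.15 Å (0.26), H2-O8 at 1.61 Å (0.16), O2-H2 at 1.01 Å (0.70), O2-O5 at 1.85 Å (0.51). How far have the forming and breaking bonds come at this point? At the transition state the several forming and breaking bonds stand, on average, at 28% of their change in bond order; under 40% counts as early and over 60% as late, so it is early; the per cent of the stretch measures something else, the place on the way.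

Do the bonds change together or one after the other? Along the path O2-O5 changes before O2-H2, and along the path C4-O2 changes before H2-O8. Along the path H2-O8 and O2-H2 change together. The path runs in one stage.

We turn to H2 and O2-O5 once more: at 76% of the stretch of the path in which the bonds change, the electronic energy at B3LYP-D3(BJ)/def2-SVP in the gas phase is 2.5 kcal/mol above the complex of the two partners, with C4-O2 at 1.66 Å (bond order 0.76), C3-O2 at 1.85 Å (0.60), H2-O8 at 1.41 Å (0.34), O2-H2 at 1.15 Å (0.52), O2-O5 at 2.18 Å (0.11). At 76% of that stretch the path is not yet at its end: the energy there lies 55.2 kcal/mol above the minimum at the product end of the path. The calculation gives a -52.7 kcal/mol reaction energy in electronic energy between the minima at the two ends of the path at B3LYP-D3(BJ)/def2-SVP in the gas phase.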